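Start with the groups on the reacting atoms, and keep this reaction in front of you: `C[N+:1](C)([O-:3])[CH2:6]/[CH:5]=[CH:9]/c1ccoc1>>C[N:1](C)[O:3][C@H:9](c1ccoc1)[CH:5]=[CH2:6]`. The step drawn here, read from left to right, is a [2,3]-Meisenheimer rearrangement of an allylic amine oxide. What sits on N1 in the reactant? Two methyl groups, the oxygen O3 and the methylene carbon C6; N1 carries the formal positive charge and O3 the formal negative one. Next to C6 you find C5, joined by a double bond to C9, with C6 and the furan ring drawn trans across it. What hangs on C9? A hydrogen and that furan ring, attached through a ring carbon that has no bond to the ring oxygen. The furan counts five ring atoms, one of them oxygen. Now look at the product. You have a neutral hydroxylamine derivative with no formal charges: N1 bears the two methyl groups and O3, and O3 is bound to C9. Which bond is new? C9-O3 forms. Which is gone? C6-N1 breaks. C5-C6 rises to a double bond, with C6 as a methylene end, and C9-C5 drops to a single bond. And C9 itself? It carries O3, the furan ring, C5 and a hydrogen, four different groups, and the product is drawn as one enantiomer at that centre. Electronic energies in the gas phase are used throughout; a reaction energy is the difference between the reactant and the product, each at its lowest located minimum; one set of geometries, optimised at B3LYP-D3(BJ)/def2-SVP, serves both levels. At B3LYP-D3(BJ)/def2-SVP this step's reaction energy is -10.3 kcal/mol; at B3LYP-D3(BJ)/def2-TZVP it is -6.1 kcal/mol: the reaction energy shifts by +4.2 kcal/mol. Among the 91 steps counted for this class, the median shift is +3.5 kcal/mol and eight of ten fall between +2.6 kcal/mol and +4.5 kcal/mol; among those counted, this step lies inside that span. For a further step in this class, add 3.5 kcal/mol to the value at B3LYP-D3(BJ)/def2-SVP, and the result estimates that step's reaction energy at B3LYP-D3(BJ)/def2-TZVP, allowing 1.0 kcal/mol, that span's farthest reach from its median; the margin is on the shift between the two levels alone, not on how accurate either level is. On this step: -10.3 kcal/mol plus 3.5 kcal/mol gives -6.8 kcal/mol; the value computed at B3LYP-D3(BJ)/def2-TZVP is -6.1 kcal/mol, a gap of 0.7 kcal/mol, inside the margin; taken over unchanged, the value at B3LYP-D3(BJ)/def2-SVP would lie 4.2 kcal/mol from the one at B3LYP-D3(BJ)/def2-TZVP.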